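Picture what the forecaster had to hand: the two drawn structures, the bonds that change, the method and the medium. What did it lack? Every number of the calculation. Here is the step, with labels: `C[C:3](C)([C:2]#N)[C:1]#[C:7][NH2:8]>>C[C:3](C)=[C:1]([C:2]#N)[C-:7]=[NH2+:8]`.

Read the drawing yourself. In the reactant, C3 carries two methyl groups, the cyano carbon C2 and the alkyne carbon C1. C1 is triply bonded to C7, and C7 carries the amino nitrogen N8. In the product the cyano group sits on C1. So C2-C1 forms and C3-C2 breaks, and C1, C2 and C3 make a ring of three atoms at the saddle point. The product is drawn with a negative formal charge on C7 and a positive one on N8.

How did the forecaster go from there? The forecaster reasoned that N8 pushes electron density through C7 onto C1. It thought that C1 would then attack the cyano carbon next door. The forecaster pictured C2 as a bridge shared between C3 and C1. The methyl groups on C3 were expected to steady positive character as C3-C2 gives. The forecaster judged the separated charges of the product to be costly in the gas phase. From that cost it inferred that the transition state should be late, with a short C2-C1 contact expected and a stretched C3-C2 expected beside it. For the barrier, the forecaster argued that a three-membered bridge through a linear cyano carbon would be expensive. It thought that the build-up of charge should add to this. The forecaster assumed that the reach of C1 for C2 would keep the cost within bounds.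

Now the geometry. The calculation places the bridging carbon with lengths of 1.53 Å for C2-C1 and 1.76 Å for C3-C2 at the transition state. How far has each bond changed there? A word on the measure: the bond orders are of Wiberg's kind, in the IAO basis and the charges are IAO charges, at B3LYP-D3(BJ)/def2-SVP on the data set's geometries. On the two bonds of the bridge: C2-C1 stands at 70% of its change in bond order at the transition state, and C3-C2 stands at 48% of its change in bond order. Around the ring the calculation gives C1 with a charge of -0.17 e, C2 with a charge of 0.12 e and C3 with a charge of 0.13 e.

How high is the saddle point? A convention comes with that question: energies are given in electronic energy at B3LYP-D3/TZVP in the gas phase, unless something else is named, and a barrier is counted from the reactant as the data set optimised it on its own. Bond orders and charges are ours, at B3LYP-D3(BJ)/def2-SVP on the geometries of the RGD1 data set; the energies are that set's own, at B3LYP-D3/TZVP; the set assigned the saddle point to this reaction with a trained classifier, and it reports no path followed from it at a DFT level. The calculation gives a barrier of 57.0 kcal/mol in electronic energy at B3LYP-D3/TZVP in the gas phase (above the reactant as the data set optimised it on its own). Between the two sides it gives a -0.2 kcal/mol reaction energy in electronic energy at B3LYP-D3/TZVP in the gas phase (between the molecules of the two sides, each as the data set optimised it on its own). At this level the calculation thus finds the product less costly than was forecast. For the way back it gives a 57.2 kcal/mol reverse barrier in electronic energy at B3LYP-D3/TZVP in the gas phase (above the product as the data set optimised it on its own).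

Now take the items one by one. On the height: the blind forecast of 42.0 kcal/mol for the barrier in electronic energy at B3LYP-D3/TZVP in the gas phase (above the reactant as the data set optimised it on its own) was 15.0 kcal/mol too low. On the forming bond: the blind forecast of 1.75 Å for C2-C1 at the transition state was 0.22 Å too long. On the breaking bond: the forecast of 2.05 Å for C3-C2 was 0.29 Å too long. On the position of the saddle point: the blind forecast that the transition state would be late does not hold: this is a central transition state.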